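Start with what is drawn: `COC[CH2:5][OH:6].COC(=O)C[N:4]=[CH2:8]>>COC[CH:5]=[O:6].COC(=O)C[NH:4][CH3:8]`. What sits on the reacting atoms? C5 carries the hydroxyl oxygen O6, the hydrogen H5 and a methoxymethyl group. N4 is double-bonded to the methylene end C8, and its other neighbour is a carbon that bears the ester group. Now you can name the changes. H5-C5 and O6-H6 break, while H5-C8 and H6-N4 form. C5-O6 rises to a double bond and C8-N4 drops to a single bond. As drawn, from left to right, this step is an uncatalysed transfer of two hydrogens from an alcohol to an imine.

What would you forecast from this alone? The forecaster reasoned that a transfer with no metal and no strong acid or base should be costly. It expected the methylene end C8 to be as accessible as an imine carbon gets. It expected the ester group to make N4 a weaker proton acceptor, and it judged that these effects would roughly cancel. The forecaster reasoned that reducing a carbon-nitrogen double bond should release more energy than reducing a carbon-oxygen double bond. It expected the step to be downhill. It reasoned that the methoxymethyl substituent on the aldehyde should trim that gain a little.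

So how high is the barrier? The level is ωB97M-V/def2-TZVP//B3LYP-D3(BJ)/def2-SVP in the gas phase, the energies are given in electronic energy and a barrier is counted from the separated molecules, unless something else is named. The calculation finds a 28.6 kcal/mol barrier at ωB97M-V/def2-TZVP//B3LYP-D3(BJ)/def2-SVP in the gas phase, in electronic energy, above the separated molecules. The blind forecast of 34.0 kcal/mol for the barrier in electronic energy above the separated molecules at ωB97M-V/def2-TZVP//B3LYP-D3(BJ)/def2-SVP in the gas phase came out 5.4 kcal/mol too high.

Where else can you start the count? Take the complex of the two partners and you get a 33.5 kcal/mol barrier at ωB97M-V/def2-TZVP//B3LYP-D3(BJ)/def2-SVP in the gas phase, in electronic energy, above the complex of the two partners.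

Now turn to the level on which the geometries were optimised, and look at the gap between those two starting points there. Counted from the complex of the two partners the barrier in electronic energy at B3LYP-D3(BJ)/def2-SVP in the gas phase is 10.1 kcal/mol higher than counted from the separated molecules. Keep basis-set superposition in mind: with a double-zeta basis, partners that sit close use each other's basis functions, so the complex and the saddle point both come out a few kcal/mol too low relative to the separated molecules.

What happens when you keep the geometries and change the method? With the saddle point and the minima on both sides kept as optimised at B3LYP-D3(BJ)/def2-SVP, the barrier in electronic energy above the separated molecules in the gas phase comes to 16.9 kcal/mol at B3LYP-D3(BJ)/def2-SVP, 26.8 kcal/mol at B3LYP/6-31G(d), 19.2 kcal/mol at B3LYP-D3(BJ)/6-31G(d), 28.3 kcal/mol at M06-2X/def2-TZVP and 28.6 kcal/mol at ωB97M-V/def2-TZVP. How far does each method move from the geometry's own level? Set against B3LYP-D3(BJ)/def2-SVP, B3LYP/6-31G(d)//B3LYP-D3(BJ)/def2-SVP raises the barrier, counted from the separated molecules, by 9.9 kcal/mol; both barriers are in electronic energy in the gas phase. In the same comparison, set against B3LYP-D3(BJ)/def2-SVP, B3LYP-D3(BJ)/6-31G(d)//B3LYP-D3(BJ)/def2-SVP raises the barrier, counted from the separated molecules, by 2.3 kcal/mol; both barriers are in electronic energy in the gas phase. Then comes the third case: set against B3LYP-D3(BJ)/def2-SVP, M06-2X/def2-TZVP//B3LYP-D3(BJ)/def2-SVP raises the barrier, counted from the separated molecules, by 11.4 kcal/mol; both barriers are in electronic energy in the gas phase.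

Now surround the molecules with a continuum. Take the first solvent: the barrier, counted from the separated molecules, rises by 2.0 kcal/mol on the way from the gas phase into a conductor-like polarizable continuum model of acetonitrile, at B3LYP-D3(BJ)/def2-SVP, in electronic energy, and the barrier, counted from the separated molecules, rises by 1.7 kcal/mol on the way from the gas phase into the SMD (solvation model based on density) continuum model of acetonitrile, at B3LYP-D3(BJ)/def2-SVP, in electronic energy. Then take the second: the barrier, counted from the separated molecules, rises by 1.1 kcal/mol on the way from the gas phase into a conductor-like polarizable continuum model of toluene, at B3LYP-D3(BJ)/def2-SVP, in electronic energy, and the barrier, counted from the separated molecules, moves by 1.0 kcal/mol on the way from the gas phase into the SMD (solvation model based on density) continuum model of toluene, at B3LYP-D3(BJ)/def2-SVP, in electronic energy: the two values count as about the same.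

Where does the step lead? The step has a -7.0 kcal/mol reaction energy at ωB97M-V/def2-TZVP//B3LYP-D3(BJ)/def2-SVP in the gas phase, in electronic energy, between the separate, relaxed molecules of the two sides. The blind forecast of -8.0 kcal/mol for the reaction energy in electronic energy between the separate, relaxed molecules of the two sides at ωB97M-V/def2-TZVP//B3LYP-D3(BJ)/def2-SVP in the gas phase came out 1.0 kcal/mol too low, which counts as a hit. The path has a -4.8 kcal/mol reaction energy at ωB97M-V/def2-TZVP//B3LYP-D3(BJ)/def2-SVP in the gas phase, in electronic energy, between the minima at the two ends of the path. The optimisation gives a -4.4 kcal/mol reaction energy at B3LYP-D3(BJ)/def2-SVP in the gas phase, in electronic energy, between the minima at the two ends of the path.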